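`CC(C)O[C:4]1=[C:1](Cl)[CH2:9][N:2]=[N:7][CH2:8]1`

Look first at the ring you are given. An isopropoxy group sits on C4 and a chlorine on C1, and these two carbons share the ring's carbon-carbon double bond. C1 is joined to the methylene carbon C9 and C4 to the methylene carbon C8. C9 carries N2, C8 carries N7, and the two nitrogens are doubly bonded to each other. The ring as drawn has six members.

Now read the reaction: `CC(C)O[C:4]1=[C:1](Cl)[CH2:9][N:2]=[N:7][CH2:8]1>>CC(C)O[C:4]([C:1](Cl)=[CH2:9])=[CH2:8].[N:2]#[N:7]`. What changes? C9-N2 breaks and C8-N7 breaks, and the two nitrogens leave as dinitrogen. C9-C1 rises to a double bond, C4-C8 rises to a double bond, N2-N7 rises to a triple bond, and C1-C4 drops to a single bond. The step drawn here, read from left to right, is a retro-Diels-Alder loss of dinitrogen from a 3,6-dihydropyridazine to a diene.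

Two questions are open for you. How high is the climb to the saddle point? And how far does that number move when you change the kind of energy, the method or the medium?

For this step, the level is ωB97M-V/def2-TZVP//B3LYP-D3(BJ)/def2-SVP in the gas phase and the energies are given in electronic energy, unless something else is named; a barrier is counted from the reactant at its lowest located minimum. The loss of dinitrogen here has a barrier of 13.5 kcal/mol in electronic energy above the reactant at its lowest located minimum at ωB97M-V/def2-TZVP//B3LYP-D3(BJ)/def2-SVP in the gas phase.

Now walk through the kinds of energy. Zero-point energy is the vibrational energy that a molecule keeps even in its lowest vibrational state. With that term included, the step has a barrier of 11.7 kcal/mol in electronic energy with zero-point energy above the reactant at its lowest located minimum at ωB97M-V/def2-TZVP//B3LYP-D3(BJ)/def2-SVP in the gas phase. What about enthalpy? Here the step has a barrier of 11.7 kcal/mol in enthalpy above the reactant at its lowest located minimum at ωB97M-V/def2-TZVP//B3LYP-D3(BJ)/def2-SVP in the gas phase. Next comes free energy, and the calculation reports a barrier of 11.4 kcal/mol in free energy (harmonic, 1 atm) above the reactant at its lowest located minimum at ωB97M-V/def2-TZVP//B3LYP-D3(BJ)/def2-SVP in the gas phase. What happens when you treat the low modes differently? The step then has a barrier of 11.5 kcal/mol in free energy (low modes after Grimme, 1 atm) above the reactant at its lowest located minimum at ωB97M-V/def2-TZVP//B3LYP-D3(BJ)/def2-SVP in the gas phase. And the standard state? For the harmonic treatment you find a barrier of 11.4 kcal/mol in free energy (harmonic, 1 M) above the reactant at its lowest located minimum at ωB97M-V/def2-TZVP//B3LYP-D3(BJ)/def2-SVP in the gas phase. The other treatment of the low modes gives a barrier of 11.5 kcal/mol in free energy (low modes after Grimme, 1 M) above the reactant at its lowest located minimum at ωB97M-V/def2-TZVP//B3LYP-D3(BJ)/def2-SVP in the gas phase.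

Now keep the geometries fixed and change only the method behind the energy. The barrier in electronic energy above the reactant at its lowest located minimum in the gas phase, always with the saddle point and the minima on both sides as optimised at B3LYP-D3(BJ)/def2-SVP, comes to 11.9 kcal/mol at B3LYP-D3(BJ)/def2-SVP, 9.2 kcal/mol at B3LYP/6-31G(d), 12.8 kcal/mol at M06-2X/def2-TZVP, 14.1 kcal/mol at ωB97X-D/def2-TZVP and 13.5 kcal/mol at ωB97M-V/def2-TZVP. How does each stand against the method that produced the geometries? To begin with, set against B3LYP-D3(BJ)/def2-SVP, B3LYP/6-31G(d)//B3LYP-D3(BJ)/def2-SVP lowers the barrier, counted from the reactant at its lowest located minimum, by 2.7 kcal/mol, both in electronic energy in the gas phase. Next, set against B3LYP-D3(BJ)/def2-SVP, M06-2X/def2-TZVP//B3LYP-D3(BJ)/def2-SVP moves the barrier, counted from the reactant at its lowest located minimum, by 0.9 kcal/mol, which counts as about the same, both in electronic energy in the gas phase. Third, set against B3LYP-D3(BJ)/def2-SVP, ωB97X-D/def2-TZVP//B3LYP-D3(BJ)/def2-SVP raises the barrier, counted from the reactant at its lowest located minimum, by 2.2 kcal/mol, both in electronic energy in the gas phase.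

What about the medium? Two solvents and two continuum models make four cases for you to go through. In the first, going from the gas phase to a conductor-like polarizable continuum model of acetonitrile at B3LYP-D3(BJ)/def2-SVP, in electronic energy, moves the barrier, counted from the reactant at its lowest located minimum, by 0.0 kcal/mol, which counts as about the same. In the second, going from the gas phase to the SMD (solvation model based on density) continuum model of acetonitrile at B3LYP-D3(BJ)/def2-SVP, in electronic energy, moves the barrier, counted from the reactant at its lowest located minimum, by 0.6 kcal/mol, which counts as about the same. In the third, going from the gas phase to a conductor-like polarizable continuum model of toluene at B3LYP-D3(BJ)/def2-SVP, in electronic energy, moves the barrier, counted from the reactant at its lowest located minimum, by 0.1 kcal/mol, which counts as about the same. And in the fourth, going from the gas phase to the SMD (solvation model based on density) continuum model of toluene at B3LYP-D3(BJ)/def2-SVP, in electronic energy, moves the barrier, counted from the reactant at its lowest located minimum, by 0.6 kcal/mol, which counts as about the same.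

Where does the step lead? Past the saddle point you arrive at the open-chain diene and dinitrogen. For this whole change the calculation arrives at a reaction energy in electronic energy between the minima at the two ends of the path at B3LYP-D3(BJ)/def2-SVP in the gas phase that comes to -34.8 kcal/mol. Beside it stands a reaction energy in electronic energy between the minima at the two ends of the path at ωB97M-V/def2-TZVP//B3LYP-D3(BJ)/def2-SVP in the gas phase that comes to -39.7 kcal/mol.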